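`C[Se@:8](=[O:2])[CH2:6][CH2:7]C#N`

The ring of atoms in which the bonds change has five members, Se8, O2, H7, C7 and C6, and the step reads `C[Se@:8](=[O:2])[CH2:6][CH2:7]C#N>>C[Se:8][OH:2].N#C[CH:7]=[CH2:6]`. The step drawn here, read from left to right, is a selenoxide syn elimination. On the left stands one molecule, `C[Se@:8](=[O:2])[CH2:6][CH2:7]C#N`, a selenoxide with a methyl group on Se8 and a defined configuration drawn at that selenium. Its chain joins Se8 to the methylene carbon C6, and C6 to C7, the carbon that bears the cyano group and H7. On the right stand two molecules: `C[Se:8][OH:2]`, a selenenic acid, and `[CH2:6]=[CH:7]C#N`, acrylonitrile. The new bond is H7-O2, which puts the hydrogen from carbon onto the selenoxide oxygen. H7-C7 breaks, and C6-Se8 breaks, which parts the carbon chain from selenium. C7-C6 rises to a double bond. Se8-O2 drops to a single bond. The selenium of the acid is drawn with no configuration mark. Geometries, harmonic frequencies and energies are all computed at B3LYP-D3(BJ)/def2-SVP in the gas phase; in this class one molecule becomes two; the two reaction energies told here are taken between the separate, relaxed molecules of the two sides, as the product side's energy less the reactant side's. The correction of this step is -2.3 kcal/mol: its reaction energy is 2.5 kcal/mol in electronic energy and 0.2 kcal/mol with zero-point energy. Splitting one molecule into two turns some vibrations into free motion; each vibration holds zero-point energy even at absolute zero, and the product side carries less of that energy. Leaving the class aside and counting all 8,144 computed steps in which one molecule becomes two, none larger than 24 non-hydrogen atoms, the corrections have their median at -3.8 kcal/mol; -5.0 kcal/mol to -2.4 kcal/mol holds four in five; a step of an unknown class can go by this: take 3.8 kcal/mol off its electronic reaction energy, give or take 1.4 kcal/mol. Set apart as this class, 106 counted steps show a median correction of -2.3 kcal/mol, with -2.7 kcal/mol to -1.9 kcal/mol for four in five; this step's own correction lies inside that range. The reaction energy with zero-point energy of a further step of this class is estimated by its electronic reaction energy less 2.3 kcal/mol, the margin being 0.4 kcal/mol, as far as that range reaches from the median; such a margin covers the correction alone and says nothing of how accurate either reaction energy is. On this step, by the count of molecules alone, 2.5 kcal/mol less 3.8 kcal/mol gives -1.3 kcal/mol, 1.5 kcal/mol from the computed 0.2 kcal/mol: outside the count's margin of 1.4 kcal/mol. With the class's median, 2.5 kcal/mol less 2.3 kcal/mol, the estimate for this step, 0.2 kcal/mol, meets the computed value to the tenth; of the two the class's rule lands nearer.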